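Three bonds are made or broken in `CS[C:8](=[S:7])[O:3][C@H:6](C#N)[CH2:5]C(F)(F)F>>CS[C:8]([SH:7])=[O:3].N#C/[CH:6]=[CH:5]\C(F)(F)F`: H5-S7 forms, H5-C5 breaks and C6-O3 breaks. The atom H5 travels from C5 to the sulfur S7. That sulfur is doubly bonded to C8, which also carries O3 and a second sulfur, the one with the methyl group. C6 bears the cyano group and C5 the trifluoromethyl group.

What happens to the bonds between these atoms? C5-C6 rises to a double bond, O3-C8 rises to a double bond and C8-S7 drops to a single bond. At the transition state the reacting atoms H5, C5, C6, O3, C8 and S7 form a ring of six atoms. The pieces that part are `CS[C:8](=[O:3])[SH:7]`, with the former H5 on S7, and an alkene.

Where is the fork? The alkene has two forms, and the bonds named above are the same for both. The paths go by the name of the alkene. The Z-alkene path starts from `CS[C:8](=[S:7])[O:3][C@H:6](C#N)[CH2:5]C(F)(F)F` and ends in `N#C/[CH:6]=[CH:5]\C(F)(F)F`. The E-alkene path starts from `CS[C:8](=[S:7])[O:3][C@@H:6](C#N)[CH2:5]C(F)(F)F`, drawn with the opposite configuration at C6, and ends in `N#C/C=C/C(F)(F)F`. The two reactant drawings are mirror images, and either enantiomer can take either path. Two questions are open. How high is the barrier on each path? And what, if anything, sets the two transition states apart?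

The heights come next. On energies, energies are given in electronic energy at ωB97M-V/def2-TZVP//B3LYP-D3(BJ)/def2-SVP in the gas phase and a barrier is counted from the reactant at its lowest located minimum, unless something else is named. Between the two transition states, from the Z-alkene path to the E-alkene path the barrier in electronic energy above the reactant at its lowest located minimum at ωB97M-V/def2-TZVP//B3LYP-D3(BJ)/def2-SVP in the gas phase goes down by 1.1 kcal/mol, from 45.6 kcal/mol to 44.5 kcal/mol. In the calculation, the E-alkene path is favoured over the Z-alkene path, of the paths computed.

How do the two ends of each path compare, with the reactant on one side and the separate molecules on the other? The reaction energy in electronic energy between the separate, relaxed molecules of the two sides at ωB97M-V/def2-TZVP//B3LYP-D3(BJ)/def2-SVP in the gas phase on the Z-alkene path, 11.7 kcal/mol, is higher than that on the E-alkene path, 9.4 kcal/mol.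

Now the transition states themselves. Where on the path does each one stand: near the reactant, near the products, or between them? The transition state is central in both paths.

How far has each reacting bond travelled by then? For this question, bond orders are Wiberg bond orders in the IAO basis and charges are IAO charges, at B3LYP-D3(BJ)/def2-SVP. Set beside each other, the two paths are about the same in the share of its change in bond order that H5-S7 has made, the share of its change in bond order that H5-C5 has made, the share of its change in bond order that C6-O3 has made, the charge on H5, the charge on C5, the charge on C6, the charge on O3 and the charge on S7, all at the transition state.

Each path also has a fact of its own. Take the Z-alkene transition state and the two bonds that are being lost. Which of them stands further on, C6-O3 or H5-C5? C6-O3 is further along than H5-C5 at the Z-alkene transition state.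

Turn to the E-alkene transition state and to the atom H5 in transit between C5 and S7. How do its old bond and its new bond compare there? H5-C5 and H5-S7 are about equally far along at the E-alkene transition state.

One question remains: what do the two barriers look like at the level that gave the geometries? The barrier in electronic energy above the reactant at its lowest located minimum at B3LYP-D3(BJ)/def2-SVP in the gas phase on the Z-alkene path, 37.9 kcal/mol, and that on the E-alkene path, 37.0 kcal/mol, are about the same.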